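`CC(C)C/[C:7](=[CH:3]/[O:4][C:5](C)=O)[C:2](C)=[O:8]>>CC(C)C/[C:7]([CH:3]=[O:4])=[C:2](\C)[O:8][C:5](C)=O`

`C[C:5](=O)[O:4]/[CH:3]=[C:7](/C(=O)C(F)(F)F)[C:2](C)=[O:8]>>C[C:5](=O)[O:8]/[C:2](C)=[C:7](/C(=O)C(F)(F)F)[CH:3]=[O:4]`

Each of the two reactions drawn here, read from left to right, is a 1,5-shift of an acyl group between the two oxygens of an enol ester of a 1,3-dicarbonyl compound.

The single change between the two structures is the group on C7: an isobutyl group, joined through its methylene carbon, in the isobutyl member, and a trifluoroacetyl group, joined through its carbonyl carbon, in the trifluoroacetyl member. The rest of the reactant is drawn alike in both. C7 is double-bonded to C3, which bears one hydrogen and the ester oxygen O4. O4 carries C5, the carbonyl carbon of an acetyl group. C7 also bears C2, the carbonyl carbon of a methyl ketone, with O8 as its oxygen. Each reactant is an enol acetate in which the chain C5, O4, C3, C7, C2, O8 runs from the acetyl carbon to the ketone oxygen. In both reactions O8-C5 forms and O4-C5 breaks, and the acetyl group passes from O4 to O8. Along the chain, C7-C3 drops to a single bond, C2-C7 rises to a double bond, C3-O4 rises to a double bond and O8-C2 drops to a single bond. The varied group sits two atoms from O4 and two from O8: its carrier C7 stands next to C3 and C2, and C7 is an atom of neither the bond that forms nor the bond that breaks. In each product C3 is an aldehyde carbon with O4 as its oxygen, and C7, still bearing the varied group, is double-bonded to C2, which carries the methyl group and the acetate oxygen O8.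

Electronic energy and the level B3LYP-D3(BJ)/def2-SVP apply to every barrier here; at 1.0 kcal/mol or less a gap counts as too close to call; a barrier means, for both members, the height above the reactant at its lowest located minimum; each structure is the one optimised in the gas phase, with the solvent model added by a single-point calculation.

In the gas phase, the isobutyl member has a barrier of 16.6 kcal/mol and the trifluoroacetyl member one of 7.9 kcal/mol; the gap is 8.7 kcal/mol, and the lower barrier is the trifluoroacetyl member's.

For the isobutyl member the barrier in a conductor-like polarizable continuum model of acetonitrile is 17.1 kcal/mol, for the trifluoroacetyl member it is 8.2 kcal/mol: the trifluoroacetyl member has the lower barrier, by 8.9 kcal/mol.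

Between the gas phase and the conductor-like model of acetonitrile the two barriers move by +0.5 kcal/mol (the isobutyl member) and +0.3 kcal/mol (the trifluoroacetyl member); the gap between the two, counted as the trifluoroacetyl member's barrier less the isobutyl member's, changes from -8.7 kcal/mol to -8.9 kcal/mol, by 0.2 kcal/mol.

Across 311 counted pairs of 235 reactions in this class, a single barrier moves by a median of 0.5 kcal/mol, the gap of a pair by a median of 0.3 kcal/mol, signs left aside; eight of ten gaps stay within 0.8 kcal/mol; 175 of the pairs have a gap that is called in the gas phase: in the conductor-like model of acetonitrile the order is kept in 149 of these, turned round in none and too close to call in 26; the count takes in this pair too.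

If a further pair of this class is in question, take the gap in the gas phase as the estimate of the gap in the conductor-like model of acetonitrile, usually to within 0.8 kcal/mol; a single barrier moves further, though by less than twice as much: 0.5 kcal/mol in the median against 0.3 kcal/mol; how true the continuum model is lies outside these numbers.

For this pair the gap's move is 0.2 kcal/mol: within the 0.8 kcal/mol that covers eight cases of ten; the order of the two holds, with the trifluoroacetyl member the lower in the gas phase as in the conductor-like model of acetonitrile.

How often such an estimate holds was counted on some computed cases of the class; for further cases it may hold less often.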